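Student: When somebody quotes "the barrier" of this cycloaddition, which number do they mean?

Tutor: Start with the structures. The diene `[CH2:7]=[CH:8]/[CH:4]=[CH:6]/SC` carries a methylthio group on C6, one end of its four-carbon chain; the other end, C7, is a plain methylene. In the lactone `O=C1[CH:2]=[CH:3]CO1`, C2 sits next to the carbonyl carbon and C3 next to the ring methylene. C7-C3 forms and C6-C2 forms, giving `CS[C@@H:6]1[CH:4]=[CH:8][CH2:7][C@H:3]2COC(=O)[C@H:2]21`. C8-C4 rises to a double bond, while C7-C8, C4-C6 and C3-C2 each drop to a single bond. At the exo transition state the reacting atoms make a ring of six.

The forecaster reasoned that the sulfur group makes the diene nucleophilic and a good partner for the carbonyl-conjugated alkene, which should bring the barrier down. The forecaster judged the cyclic lactone to be only a moderate acceptor, so the barrier should stay above that of stronger acyclic ones. Trading two pi bonds for two sigma bonds was expected to release much energy, and the ring fusion and the lactone's lost conjugation were expected to take some of it back.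

Now a convention: barriers are counted from the separated molecules; unless something else is named they are given in electronic energy, in the gas phase, at ωB97M-V/def2-TZVP//B3LYP-D3(BJ)/def2-SVP. On that footing the saddle point stands for an 18.4 kcal/mol barrier in electronic energy above the separated molecules at ωB97M-V/def2-TZVP//B3LYP-D3(BJ)/def2-SVP in the gas phase. The blind forecast of 19.0 kcal/mol for the barrier in electronic energy above the separated molecules at ωB97M-V/def2-TZVP//B3LYP-D3(BJ)/def2-SVP in the gas phase was 0.6 kcal/mol too high, which counts as a hit. As for the energy of the whole step, the blind forecast of -31.0 kcal/mol for the reaction energy in electronic energy between the separate, relaxed molecules of the two sides at ωB97M-V/def2-TZVP//B3LYP-D3(BJ)/def2-SVP in the gas phase was 11.5 kcal/mol too high.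

Next, the kind of energy. With vibrations included, going from electronic energy to electronic energy with zero-point energy at B3LYP-D3(BJ)/def2-SVP in the gas phase raises the barrier, counted from the separated molecules, by 2.1 kcal/mol. The enthalpy of activation is the difference in heat content between the saddle point and the starting molecules, thermal terms included. The same saddle point then means a 19.6 kcal/mol barrier in enthalpy above the separated molecules at ωB97M-V/def2-TZVP//B3LYP-D3(BJ)/def2-SVP in the gas phase. In free energy it becomes a 34.6 kcal/mol barrier in free energy (harmonic, 1 atm) above the separated molecules at ωB97M-V/def2-TZVP//B3LYP-D3(BJ)/def2-SVP in the gas phase. Treating the low modes differently gives a 34.7 kcal/mol barrier in free energy (low modes after Grimme, 1 atm) above the separated molecules at ωB97M-V/def2-TZVP//B3LYP-D3(BJ)/def2-SVP in the gas phase. Changing the standard state as well leaves a 32.9 kcal/mol barrier in free energy (low modes after Grimme, 1 M) above the separated molecules at ωB97M-V/def2-TZVP//B3LYP-D3(BJ)/def2-SVP in the gas phase.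

Finally, the level of theory: keeping the structures of the saddle point and of the minima on both sides as B3LYP-D3(BJ)/def2-SVP gave them, the barrier in electronic energy above the separated molecules in the gas phase is 9.4 kcal/mol at B3LYP-D3(BJ)/def2-SVP, 13.7 kcal/mol at M06-2X/6-31G(d), 17.6 kcal/mol at M06-2X/def2-TZVP and 18.4 kcal/mol at ωB97M-V/def2-TZVP.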